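In the aldehyde `[O:8]=[CH:1]Cc1cccc(Cl)c1` the carbonyl carbon C1 carries a methylene group, and that methylene bears a 3-chlorophenyl ring. In the aldehyde `CN(C)C(=O)C[CH:1]=[O:8]` the same methylene bears a dimethylcarbamoyl group. The partner in both reactions is the diene `[CH2:3]=[CH:6]/[CH:4]=[CH:2]/C`, with a methyl group on its end carbon C2 and an unsubstituted methylene end at C3. The changed group is attached to the methylene next to C1, and that methylene itself gains no bond. The reaction as drawn for the 3-chlorophenyl member is `C/[CH:2]=[CH:4]/[CH:6]=[CH2:3].Clc1cccc(C[CH:1]=[O:8])c1>>C[C@@H:2]1[CH:4]=[CH:6][CH2:3][C@H:1](Cc2cccc(Cl)c2)[O:8]1`. Two bonds form, C3-C1 and C2-O8, and a ring of six atoms closes with O8 in it. C1-O8 drops to a single bond, C6-C4 rises to a double bond, and C3-C6 and C4-C2 drop to single bonds.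

From these structures the forecaster reasoned that electrons would flow from the diene into the carbonyl, and that anything pulling density away from C1 and O8 should lower the barrier. The forecaster thought the chlorinated ring would withdraw only weakly through induction. The forecaster argued that an acyl group one carbon from the reacting carbonyl would withdraw more strongly through the bonds. It pictured a favourable electrostatic alignment of the dipole of that group, which the aryl ring would lack. The forecaster concluded that the dimethylcarbamoyl member would have the lower barrier, and it guessed a size for the gap.

Energies are given in electronic energy at ωB97M-V/def2-TZVP//B3LYP-D3(BJ)/def2-SVP in the gas phase and a barrier is counted from the separated molecules, unless something else is named. On the order of the two members: the blind forecast that the dimethylcarbamoyl member would have the lower barrier does not hold: the barrier in electronic energy above the separated molecules at ωB97M-V/def2-TZVP//B3LYP-D3(BJ)/def2-SVP in the gas phase for the 3-chlorophenyl member, 19.9 kcal/mol, is lower than that for the dimethylcarbamoyl member, 21.5 kcal/mol. The blind forecast of 2.0 kcal/mol for the gap by which the dimethylcarbamoyl member would lie below the other, both barriers taken in electronic energy above the separated molecules at ωB97M-V/def2-TZVP//B3LYP-D3(BJ)/def2-SVP in the gas phase, came out 3.6 kcal/mol too large. In the calculation, the barrier in electronic energy above the separated molecules at ωB97M-V/def2-TZVP//B3LYP-D3(BJ)/def2-SVP in the gas phase of the 3-chlorophenyl member lies 1.6 kcal/mol below that of the dimethylcarbamoyl member.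

By bond order is meant the Wiberg bond order in the IAO basis, by charge the IAO charge, at B3LYP-D3(BJ)/def2-SVP. Each member reaches an endo transition state in which the reacting atoms form a ring of six atoms. The changed group stands next to C1. The bond to ask about next is C3-C1, and then C2-O8. C3-C1 is further along than C2-O8 at the transition state of the dimethylcarbamoyl member, and at the transition state of the 3-chlorophenyl member, C2-O8 is less advanced than C3-C1. The two members are about the same in the share of its change in bond order that C3-C1 has made, the share of its change in bond order that C2-O8 has made, the charge on C3, the charge on C2, the charge on C1 and the charge on O8, all at the transition state. On the position along the path, the transition state is central in both members. At the end of the step, the reaction energy in electronic energy between the separate, relaxed molecules of the two sides at ωB97M-V/def2-TZVP//B3LYP-D3(BJ)/def2-SVP in the gas phase for the dimethylcarbamoyl member, -29.8 kcal/mol, and that for the 3-chlorophenyl member, -30.1 kcal/mol, are about the same. Finally, the barrier in electronic energy above the separated molecules at B3LYP-D3(BJ)/def2-SVP in the gas phase for the dimethylcarbamoyl member, 16.4 kcal/mol, is higher than that for the 3-chlorophenyl member, 12.5 kcal/mol.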